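A: Start with what the forecaster could see. It had the two drawn structures, the open chain `[H]/[N:3]=[N:7]/[N:8]=[CH:5]\C` and the ring `C[CH:5]1[N:8]=[N:7][NH:3]1`, the list of bonds that change, the method and the medium. It saw no energy, no distance and no bond order.

B: What do the drawings alone say?

A: The chain runs N3, N7, N8, C5, with a hydrogen on N3 and a methyl group on C5. The C5-N3 bond forms, so the chain closes on itself. C5-N8 drops to a single bond, N7-N8 rises to a double bond, and N7-N3 drops to a single bond. The product ring has four members.

B: How did the reasoning toward the barrier go?

A: The forecaster pictured a four-electron ring closure of a conjugated chain. It reasoned that the conjugation would have to be given up before the new bond could pay anything back. It also thought that the methyl group would push some electron density onto the attacked carbon and so disfavour closure. The forecaster concluded that nothing pointed to an unusually easy closure.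

B: And the position of the saddle point?

A: The forecaster expected an energetically costly small ring in place of a conjugated chain. It reasoned that such a costly step should put the transition state toward the product side. For the forming bond, the forecaster expected a length well beyond the final single bond, and it thought that the cost of the step should pull the length in somewhat.

B: Then to the calculation. Geometry before energy?

A: Yes. At the saddle point the reacting atoms form a ring of four atoms, and the optimised structure has a single imaginary frequency of 658i cm-1. The bond that closes the ring shows a C5-N3 distance of 2.01 Å at the transition state, against a C5-N3 distance of 1.48 Å at the product end of the path.

B: On that length, the blind forecast of 1.95 Å for C5-N3 at the transition state is 0.06 Å shorter than the calculated value and counts as a hit.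

A: Next, how far the bonds have come. A convention is needed here: charges are IAO charges and bond orders are Wiberg bond orders in the IAO basis, at B3LYP-D3(BJ)/def2-SVP. The new bond has a C5-N3 bond order of 0.53 at the transition state. Within the chain the computed values are a C5-N8 bond order of 1.31, an N7-N8 bond order of 1.51 and an N7-N3 bond order of 1.47.

B: What of the two atoms that join?

A: The carbon carries a charge of 0.03 e on C5 at the reactant end of the path and a charge of 0.12 e on C5 at the transition state. The nitrogen carries a charge of -0.31 e on N3 at the reactant end of the path and a charge of -0.34 e on N3 at the transition state.

B: Does the path show any staging?

A: In the calculation the path runs in one stage. As a measure of progress, C5-N3 has made 53% of its change in bond order at the transition state.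

B: Where does that place the saddle point along the path?

A: The blind forecast that the transition state would be late does not hold: the transition state is central.

B: Now the energies. State the convention once.

A: For the energies, what follows is electronic energy at ωB97M-V/def2-TZVP on geometries from B3LYP-D3(BJ)/def2-SVP in the gas phase wherever nothing else is named, with each barrier counted from the minimum at the reactant end of the path. The ring and the chain are separated by a reaction energy of 4.8 kcal/mol in electronic energy between the minima at the two ends of the path at ωB97M-V/def2-TZVP//B3LYP-D3(BJ)/def2-SVP in the gas phase.

B: And the climb itself?

A: The closure has a 37.9 kcal/mol barrier in electronic energy above the minimum at the reactant end of the path at ωB97M-V/def2-TZVP//B3LYP-D3(BJ)/def2-SVP in the gas phase.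

B: The blind forecast of 40.0 kcal/mol for the barrier in electronic energy above the minimum at the reactant end of the path at ωB97M-V/def2-TZVP//B3LYP-D3(BJ)/def2-SVP in the gas phase lies 2.1 kcal/mol over the calculated value.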